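What has to change in `Br[c:6]1[cH:5][cH:7]o[cH:4]1.C[N:8]=[O:2]>>C[N:8]1[C@@H:7]2O[C@@H:4]([C:6](Br)=[CH:5]2)[O:2]1`, and what barrier does the calculation give for that step?

Two bonds have to be made, C7-N8 and C4-O2, and no bond breaks outright: N8-O2 drops to a single bond, and the carbon framework of the ring shifts its double bonds. As drawn, from left to right, this step is a hetero-Diels-Alder reaction of a diene with a heterodienophile.

Let us take the two molecules in turn. The diene is `Br[c:6]1[cH:5][cH:7]o[cH:4]1`, a five-membered furan ring with bromine on C6. The ring oxygen stands between C7 and C4, and C4, C5 and C7 each carry one hydrogen. Written with localised double bonds, the ring has them at C7-C5 and C6-C4. The heterodienophile is `C[N:8]=[O:2]`, nitrosomethane, with a methyl group on N8 and a double bond from N8 to O2.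

The ends of the diene are C7 and C4, the two carbons attached to the ring oxygen. C7 takes the nitrogen, so C7-N8 forms, and C4 takes the oxygen, so C4-O2 forms. The bromine-bearing C6 is the neighbour of C4, which puts the oxygen end of the heterodienophile beside the bromine. Inside the ring, C7-C5 drops to a single bond, C6-C4 drops to a single bond, and C5-C6 rises to a double bond. At the saddle point C4, C5, C6, C7, N8 and O2 form a ring of six atoms, and the transition state is endo.

The product `C[N:8]1[O:2][C@H:4]2O[C@@H:7]1[CH:5]=[C:6]2Br` is bicyclic: C7 and C4 are now bridgeheads, each with its hydrogen, joined by the ring oxygen, by the nitrogen-oxygen unit with its methyl group on N8, and by the alkene unit with bromine on C6.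

The geometries come from B3LYP-D3(BJ)/def2-SVP; the barriers, electronic energies in the gas phase, count from the separated molecules. Between B3LYP-D3(BJ)/def2-SVP and B3LYP-D3(BJ)/def2-TZVP this step's barrier moves by +3.5 kcal/mol: from 14.4 kcal/mol to 17.9 kcal/mol. Its class, 638 steps computed alike, has a median of +3.9 kcal/mol for that change, with eight of ten from +3.0 kcal/mol to +4.9 kcal/mol: this step lies inside that span. For a next step of this class computed alike: add the class's median to the barrier at B3LYP-D3(BJ)/def2-SVP and allow for 1.0 kcal/mol: so near the sum came to the barrier at B3LYP-D3(BJ)/def2-TZVP in eight of ten or more of these steps. For this step too the sum came within the allowance: 18.3 kcal/mol, 0.4 kcal/mol from its barrier at B3LYP-D3(BJ)/def2-TZVP.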